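Two bonds have to be made in `CC[CH:2]=[N+:5]=[N-:4].CCN(C)[C:3]#[N:6]>>CCN(C)[C:3]1=[N:6][N:4]=[N:5][C@@H:2]1CC`: C2-C3 and N4-N6. Neither exists in the reactants. C2-N5, drawn double in `CC[CH:2]=[N+:5]=[N-:4]`, drops to a single bond. C3-N6, drawn triple in `CCN(C)C#N`, is drawn double in `CC[C@H:2]1[N:5]=[N:4][N:6]=[C:3]1N(C)CC`. N5 and N4 are joined by a double bond in both drawings.

The step drawn here, read from left to right, is a 1,3-dipolar cycloaddition of a diazo compound to a nitrile.

On the left, C2 carries an ethyl group and a hydrogen, N5 bears the formal positive charge, and the terminal N4 bears the formal negative one. C3 and N6 are the carbon and the nitrogen of the cyano group, and C3 is also bonded to an amino nitrogen that carries an ethyl and a methyl group. On the right, C2 keeps its ethyl group and its hydrogen, and C3 keeps the amino nitrogen. A five-membered ring runs from C2 through C3, N6, N4 and N5 and back to C2, and no formal charge remains in it. C2 is drawn with a defined configuration. The two ends of the diazo chain, C2 and N4, are each joined to one end of the cyano group, C2 to C3 and N4 to N6, so the ring closes at both places.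

The drawings leave three matters open: the height of the barrier, the place of the transition state on the path, and the state of C2-C3 and N4-N6 there.

The level is B3LYP-D3(BJ)/def2-SVP in the gas phase and the energies are given in electronic energy, unless something else is named; a barrier is counted from the complex of the two partners. By bond order is meant the Wiberg bond order in the IAO basis, by charge the IAO charge.

The distances to watch are C2-C3 and N4-N6: at 4% of the stretch of the path in which the bonds change the electronic energy at B3LYP-D3(BJ)/def2-SVP in the gas phase is 15.9 kcal/mol above the complex of the two partners, with C2-C3 at 2.56 Å (bond order 0.08), N4-N6 at 2.64 Å (0.04).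

Where does the transition state lie? The transition state comes at 37% of the stretch of the path in which the bonds change.

By bond order, what position does that transition state take? The two forming bonds have made 31% of their change in bond order at the transition state, on average: by that measure (under 40% early, over 60% late) it is early; where it lies on the way, in per cent of the stretch, is another measure. The path runs in one stage.

How high is the barrier? The calculation has a barrier in electronic energy above the complex of the two partners at B3LYP-D3(BJ)/def2-SVP in the gas phase that comes to 23.6 kcal/mol. Beside it stands a barrier in electronic energy above the complex of the two partners at ωB97M-V/def2-TZVP//B3LYP-D3(BJ)/def2-SVP in the gas phase that comes to 23.8 kcal/mol.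

Which distances and bond orders do C2-C3 and N4-N6 have at the saddle point? At 37% of the stretch of the path in which the bonds change the electronic energy at B3LYP-D3(BJ)/def2-SVP in the gas phase is 23.6 kcal/mol above the complex of the two partners, with C2-C3 at 2.08 Å (bond order 0.38), N4-N6 at 2.34 Å (0.25).

The point at 37% of that stretch is not the path's end: its energy stands 42.0 kcal/mol above the minimum at the product end of the path. The step comes with a -18.4 kcal/mol reaction energy in electronic energy between the minima at the two ends of the path at B3LYP-D3(BJ)/def2-SVP in the gas phase.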